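`O=C[C:7]([CH:8]=[CH2:4])=[CH2:6].Brc1ccc(C[CH:5]=[O:1])cc1`

The ring in which the bonds change holds six reacting atoms at the saddle point, C4, C8, C7, C6, O1 and C5, and the step that passes through it is drawn as `O=C[C:7]([CH:8]=[CH2:4])=[CH2:6].Brc1ccc(C[CH:5]=[O:1])cc1>>O=C[C:7]1=[CH:8][CH2:4][C@@H:5](Cc2ccc(Br)cc2)[O:1][CH2:6]1`.

The step drawn here, read from left to right, is a hetero-Diels-Alder reaction of a diene with a heterodienophile.

What does the drawing alone settle? The diene ends in C4 and C6, and the aldehyde brings C5 and O1. C4-C5 forms, and C6-O1 forms. C5-O1 drops to a single bond, C4-C8 drops to a single bond, C7-C6 drops to a single bond, and C8-C7 rises to a double bond. The saddle point on this path is exo.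

Where do the geometries come from? The saddle point and the minima on both sides were optimised at B3LYP-D3(BJ)/def2-SVP, and each other level here is a single point on those geometries. Two questions stay open: how high is the barrier, and how far does that number differ from level to level?

What follows is electronic energy at B3LYP-D3(BJ)/def2-SVP in the gas phase, with each barrier counted from the separated molecules, wherever nothing else is named. The calculation gives a 14.8 kcal/mol barrier at B3LYP-D3(BJ)/def2-SVP in the gas phase, in electronic energy, above the separated molecules. What happens when only the basis set changes? That single point yields a 13.5 kcal/mol barrier at B3LYP-D3(BJ)/6-31G(d)//B3LYP-D3(BJ)/def2-SVP in the gas phase, in electronic energy, above the separated molecules. And with other functionals and a triple-zeta basis set? The next single point brings a 15.1 kcal/mol barrier at PBE0-D3(BJ)/def2-TZVP//B3LYP-D3(BJ)/def2-SVP in the gas phase, in electronic energy, above the separated molecules. Then comes a 20.2 kcal/mol barrier at M06-2X/def2-TZVP//B3LYP-D3(BJ)/def2-SVP in the gas phase, in electronic energy, above the separated molecules. The remaining level brings a 21.4 kcal/mol barrier at ωB97X-D/def2-TZVP//B3LYP-D3(BJ)/def2-SVP in the gas phase, in electronic energy, above the separated molecules.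

What of the other end of the path, the product `O=CC1=CC[C@@H](Cc2ccc(Br)cc2)OC1`? The starting level assigns a -32.7 kcal/mol reaction energy at B3LYP-D3(BJ)/def2-SVP in the gas phase, in electronic energy, between the separate, relaxed molecules of the two sides. The change of basis set brings a -32.8 kcal/mol reaction energy at B3LYP-D3(BJ)/6-31G(d)//B3LYP-D3(BJ)/def2-SVP in the gas phase, in electronic energy, between the separate, relaxed molecules of the two sides. Then comes a -36.4 kcal/mol reaction energy at PBE0-D3(BJ)/def2-TZVP//B3LYP-D3(BJ)/def2-SVP in the gas phase, in electronic energy, between the separate, relaxed molecules of the two sides. Next stands a -33.2 kcal/mol reaction energy at M06-2X/def2-TZVP//B3LYP-D3(BJ)/def2-SVP in the gas phase, in electronic energy, between the separate, relaxed molecules of the two sides. The remaining level brings a -32.1 kcal/mol reaction energy at ωB97X-D/def2-TZVP//B3LYP-D3(BJ)/def2-SVP in the gas phase, in electronic energy, between the separate, relaxed molecules of the two sides.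

How large is each difference in the barrier, level by level, in the same order? With B3LYP-D3(BJ)/def2-SVP as the reference, B3LYP-D3(BJ)/6-31G(d)//B3LYP-D3(BJ)/def2-SVP gives a barrier, counted from the separated molecules, that is 1.3 kcal/mol lower, in electronic energy in the gas phase. Next, with B3LYP-D3(BJ)/def2-SVP as the reference, PBE0-D3(BJ)/def2-TZVP//B3LYP-D3(BJ)/def2-SVP moves the barrier, counted from the separated molecules, by no more than 0.3 kcal/mol, in electronic energy in the gas phase: the two values count as about the same. Then, with B3LYP-D3(BJ)/def2-SVP as the reference, M06-2X/def2-TZVP//B3LYP-D3(BJ)/def2-SVP gives a barrier, counted from the separated molecules, that is 5.4 kcal/mol higher, in electronic energy in the gas phase. Finally, with B3LYP-D3(BJ)/def2-SVP as the reference, ωB97X-D/def2-TZVP//B3LYP-D3(BJ)/def2-SVP gives a barrier, counted from the separated molecules, that is 6.6 kcal/mol higher, in electronic energy in the gas phase.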